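`O=[C:5]=[CH:7]F.C1COC(C[CH:8]=[O:3])O1>>O=[C:5]1[C@H:7](F)[C@@H:8](CC2OCCO2)[O:3]1`

`O=[C:5]=[CH:7]Br.C1COC(C[CH:8]=[O:3])O1>>O=[C:5]1[C@@H:7](Br)[C@H:8](CC2OCCO2)[O:3]1`

As drawn, from left to right, either reaction is a [2+2] cycloaddition of a ketene with a carbonyl compound to a beta-lactone.

What stays the same in both reactions is the aldehyde partner. It carries a methylene group, and that methylene is attached to a dioxolane, a saturated five-membered ring with two oxygen atoms. C8 is the aldehyde carbon, and O3 is the oxygen doubly bonded to it. The ketene in each reaction has C5 as its central carbon, with a terminal oxygen on it and a double bond to C7; C7 also bears one hydrogen. In the fluoro member and the bromo member alike, two bonds form, C7-C8 and C5-O3, and no bond is drawn as breaking. C7-C5 drops to a single bond, and C8-O3 drops to a single bond. The one group that is changed is the halogen on C7: a fluorine atom in the fluoro member, a bromine atom in the bromo member. It stands directly on a reacting atom, C7, which gains the bond to C8. Each product is a beta-lactone, a four-membered ring of three carbons and one oxygen, with an exocyclic carbonyl oxygen. In that ring C5 is the carbonyl carbon, C7 bears the halogen and one hydrogen, and C8 bears one hydrogen and the methylene group with its dioxolane.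

Either member's barrier starts from the separated molecules; the geometries come from the gas phase for both media; electronic energy and the level B3LYP-D3(BJ)/def2-SVP hold for every barrier here; a gap is called only where it is larger than 1.0 kcal/mol.

The fluoro member comes to a barrier of 4.4 kcal/mol in the gas phase, the bromo member to one of 9.5 kcal/mol: the two lie 5.1 kcal/mol apart, and the fluoro member has the lower barrier.

In a conductor-like polarizable continuum model of toluene the barrier is 4.8 kcal/mol for the fluoro member and 9.9 kcal/mol for the bromo member; the fluoro member's is the lower by 5.1 kcal/mol.

Going from the gas phase to the conductor-like model of toluene, the barrier of the fluoro member moves by +0.4 kcal/mol, that of the bromo member by +0.4 kcal/mol; the gap, the bromo member's barrier less the fluoro member's, stays at +5.1 kcal/mol: no move, to the tenth.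

With 458 pairs of 356 reactions of this class counted, a barrier's move has a median size of 0.5 kcal/mol, a gap's move one of 0.3 kcal/mol, and eight of ten gaps move by no more than 0.7 kcal/mol; the order that is called in the gas phase, in 335 pairs, stands in the conductor-like model of toluene in 318, is turned round in none and is too close to call in 17; the count holds this pair too.

Should a further pair of this class come up, carry the gap over from the gas phase to the conductor-like model of toluene unchanged and allow 0.7 kcal/mol, which covers eight cases of ten; the barriers themselves move somewhat further: 0.5 kcal/mol in the median against 0.3 kcal/mol, less than twice as far; what is counted is how the change of medium carries through a pair, not the error of the continuum model.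

For this pair the gap's move is 0.0 kcal/mol: within the 0.7 kcal/mol of eight in ten; and the order stands: the lower barrier is the fluoro member's in the gas phase and in the conductor-like model of toluene.

How often such an estimate holds was counted on some computed cases of the class; for further cases it may hold less often.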